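The bonds that have to be made and broken carry their atom labels in `C1CC1[C:3]#[N+:5][O-:7].CO[C:4]#[CH:2]>>CO[c:4]1[c:3](C2CC2)[n:5][o:7][cH:2]1`. The step drawn here, read from left to right, is a 1,3-dipolar cycloaddition of a nitrile oxide to an alkyne. One partner, `[O-:7][N+:5]#[C:3]C1CC1`, is cyclopropyl nitrile oxide: C3 carries the cyclopropyl group and is triple-bonded to N5, N5 has a positive formal charge, and O7, bonded to N5, has a negative one. The other partner, `[CH:2]#[C:4]OC`, is methoxyacetylene: C4 carries the methoxy group through its oxygen, and C2, at the far end of the triple bond, carries one hydrogen. Two new bonds are drawn. C3-C4 forms between the nitrile oxide carbon and the methoxy-bearing alkyne carbon, and O7-C2 forms between the oxide oxygen and the hydrogen-bearing alkyne carbon. The triple bonds C3-N5 and C4-C2 both end up as bonds of the new five-membered ring in `CO[c:4]1[cH:2][o:7][n:5][c:3]1C1CC1`, and the product as drawn has no formal charges. The ring runs O7, N5, C3, C4, C2 and closes back to O7. The structures are the gas-phase ones throughout, and a solvent model is laid on them in single-point calculations; each barrier stands above the separated molecules; the barriers told here are electronic energies, all at B3LYP-D3(BJ)/def2-SVP. For this step the calculation gives a barrier of 10.8 kcal/mol in the gas phase and of 12.2 kcal/mol in a conductor-like polarizable continuum model of toluene, and the shift is +1.4 kcal/mol. Across the 285 steps counted in this class, the barrier shifts by a median of +1.1 kcal/mol, in eight of ten steps by +0.6 kcal/mol to +1.6 kcal/mol; this step belongs to those counted and lies within that span. Where a further step of this class comes in, add 1.1 kcal/mol to its barrier in the gas phase to estimate the one in the conductor-like model of toluene; that estimate has a margin of 0.5 kcal/mol, the span's greatest distance from the median; what the margin covers is the shift's spread among the counted steps, not a model's error. This step's barrier by the rule is 10.8 kcal/mol plus 1.1 kcal/mol, which is 11.9 kcal/mol; the calculation in the conductor-like model of toluene gives 12.2 kcal/mol; the gap, 0.3 kcal/mol, lies inside the margin; the barrier in the gas phase, left as it is, lies 1.4 kcal/mol from the value computed in the conductor-like model of toluene.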